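The bonds that have to break in `C[C@@:2]1(c2cc(F)cc(F)c2)[CH2:1][C:6](=O)[O:4]1>>C[C:2](c1cc(F)cc(F)c1)=[CH2:1].O=[C:6]=[O:4]` are C1-C6 and C2-O4. No bond has to form between atoms that start apart, and that is the first thing I notice as someone who plans routes. One molecule goes in, no reagent is drawn, and two molecules come out.

The starting material `C[C@@:2]1(c2cc(F)cc(F)c2)[CH2:1][C:6](=O)[O:4]1` is a four-membered lactone. Its ring runs from C1 to C2, on to O4, on to C6 and back to C1. C2 is the fully substituted carbon: it carries a methyl group, a phenyl ring with two fluorines, the ring oxygen O4 and the methylene carbon C1. C1 has two hydrogens and links C2 to the carbonyl carbon C6. C6 holds its carbonyl oxygen and O4.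

Now cut the ring along the two bonds named above. C1 and C2 stay joined, and O4 stays on C6. C1-C2 rises to a double bond. O4-C6 rises to a double bond as well.

The carbon fragment is the alkene `[CH2:1]=[C:2](C)c1cc(F)cc(F)c1`. C2 keeps its methyl group and its fluorinated ring, and C1 keeps both hydrogens as the methylene end. The other fragment is `O=[C:6]=[O:4]`, carbon dioxide, with C6 between O4 and the former carbonyl oxygen. Every atom of the lactone ends up in one of these two products, and no hydrogen changes its carbon.

For a synthetic chemist, this is a lactone in and an alkene out, with carbon dioxide as the other product. How high is the barrier to this ring opening?

Energies are electronic, at B3LYP-D3(BJ)/def2-SVP; the barrier is counted from the minimum at the reactant end of the path; each number in a solvent rests on single points at the gas-phase geometries and is set against the gas phase; 0.5 kcal/mol or less counts as about the same. The calculation finds a barrier of 32.5 kcal/mol in the gas phase for the loss of carbon dioxide from the lactone. With the conductor-like model, acetonitrile lowers the barrier by 5.8 kcal/mol; toluene lowers it by 3.0 kcal/mol. With SMD, acetonitrile lowers the barrier by 5.5 kcal/mol; toluene lowers it by 2.6 kcal/mol. For each solvent the two continuum models, the conductor-like one and SMD, give barriers within 0.5 kcal/mol of each other. Charges are IAO charges. The labelled atoms are C1, C2, O4 and C6, the ring atoms of the lactone as drawn; C1-C6 and C2-O4 break at them, C1-C2 rises to a double bond and O4-C6 rises to a double bond. At the transition state the labelled atoms bear 0.24 e more charge, signs aside, than at the reactant end of the path. Of every 100 steps computed alike whose labelled atoms bear over 0.10 e more charge, signs aside, at the transition state, acetonitrile in the conductor-like model lowers the barrier in 64, leaves it about the same in 20 and raises it in 16: this step is one of the 64 with the lower barrier; in SMD acetonitrile lowers this step's barrier.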